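Question: how high is the barrier of the step `c1coc(/[CH:6]=[CH:8]/[CH:9]=[CH:4]/COC[CH:1]=[CH2:2])c1>>c1coc([C@H:6]2[CH2:2][C@H:1]3COC[C@H:4]3[CH:9]=[CH:8]2)c1`, and what does that one word cover?

C6 carries a furan ring. C4 carries a methylene group, which leads through an ether oxygen to a second methylene group on C1. C2 is a terminal methylene end. C8 and C9 stand between C6 and C4, and double bonds are drawn at C8-C6 and C4-C9. Two bonds form, C4-C1 and C6-C2. C4-C9, C8-C6 and C1-C2 each drop to a single bond, and C9-C8 rises to a double bond. The product as drawn holds a six-membered carbon ring fused to a five-membered ring containing the ether oxygen, and the furan ring stays intact.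

The step drawn here, read from left to right, is an intramolecular Diels-Alder reaction.

The forecaster reasoned that neither partner was polarized. It thought the furan ring would offer only slight activation. The forecaster assumed that the four-carbon unit would pay an energy cost to leave its extended reactant form. The forecaster expected the tether to bring the partners close, and it judged that this would keep the electronic barrier somewhat below that of an untethered pair. For the reaction energy, the forecaster reasoned that two pi bonds would give way to two sigma bonds, a change that should release much energy. It thought the fused rings and the lost conjugation would return part of that.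

For the numbers, barriers are counted from the reactant at its lowest located minimum; unless something else is named they are given in electronic energy, in the gas phase, at ωB97M-V/def2-TZVP//B3LYP-D3(BJ)/def2-SVP. The calculation gives a 25.7 kcal/mol barrier in electronic energy above the reactant at its lowest located minimum at ωB97M-V/def2-TZVP//B3LYP-D3(BJ)/def2-SVP in the gas phase. The blind forecast of 25.0 kcal/mol for the barrier in electronic energy above the reactant at its lowest located minimum at ωB97M-V/def2-TZVP//B3LYP-D3(BJ)/def2-SVP in the gas phase was 0.7 kcal/mol too low, which counts as a hit.

Adding the zero-point term brings a 26.4 kcal/mol barrier in electronic energy with zero-point energy above the reactant at its lowest located minimum at ωB97M-V/def2-TZVP//B3LYP-D3(BJ)/def2-SVP in the gas phase. Enthalpy stands at a 25.2 kcal/mol barrier in enthalpy above the reactant at its lowest located minimum at ωB97M-V/def2-TZVP//B3LYP-D3(BJ)/def2-SVP in the gas phase. The next rung is a 29.1 kcal/mol barrier in free energy (harmonic, 1 atm) above the reactant at its lowest located minimum at ωB97M-V/def2-TZVP//B3LYP-D3(BJ)/def2-SVP in the gas phase. The low modes then enter, with a 28.2 kcal/mol barrier in free energy (low modes after Grimme, 1 atm) above the reactant at its lowest located minimum at ωB97M-V/def2-TZVP//B3LYP-D3(BJ)/def2-SVP in the gas phase. The standard state of a free energy for a dissolved species is the fixed reference concentration, a molar one, at which that species is counted, in place of a fixed gas pressure. That choice gives a 29.1 kcal/mol barrier in free energy (harmonic, 1 M) above the reactant at its lowest located minimum at ωB97M-V/def2-TZVP//B3LYP-D3(BJ)/def2-SVP in the gas phase. Its counterpart is a 28.2 kcal/mol barrier in free energy (low modes after Grimme, 1 M) above the reactant at its lowest located minimum at ωB97M-V/def2-TZVP//B3LYP-D3(BJ)/def2-SVP in the gas phase.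

Turning to the level of theory, on the geometries optimised at B3LYP-D3(BJ)/def2-SVP, the saddle point's and those of the minima on both sides, the barrier in electronic energy above the reactant at its lowest located minimum in the gas phase comes to 22.4 kcal/mol at B3LYP-D3(BJ)/def2-SVP, 24.0 kcal/mol at M06-2X/6-31G(d), 26.2 kcal/mol at M06-2X/def2-TZVP, 20.7 kcal/mol at PBE0-D3(BJ)/def2-TZVP and 25.7 kcal/mol at ωB97M-V/def2-TZVP. Against the geometry's own level, going from B3LYP-D3(BJ)/def2-SVP to M06-2X/6-31G(d)//B3LYP-D3(BJ)/def2-SVP, in electronic energy in the gas phase, raises the barrier, counted from the reactant at its lowest located minimum, by 1.5 kcal/mol. Next, going from B3LYP-D3(BJ)/def2-SVP to M06-2X/def2-TZVP//B3LYP-D3(BJ)/def2-SVP, in electronic energy in the gas phase, raises the barrier, counted from the reactant at its lowest located minimum, by 3.8 kcal/mol. Then, going from B3LYP-D3(BJ)/def2-SVP to PBE0-D3(BJ)/def2-TZVP//B3LYP-D3(BJ)/def2-SVP, in electronic energy in the gas phase, lowers the barrier, counted from the reactant at its lowest located minimum, by 1.7 kcal/mol.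

Continuum solvent comes last. Going from the gas phase to a conductor-like polarizable continuum model of acetonitrile at B3LYP-D3(BJ)/def2-SVP, in electronic energy, moves the barrier, counted from the reactant at its lowest located minimum, by 0.4 kcal/mol, which counts as about the same, and going from the gas phase to the SMD (solvation model based on density) continuum model of acetonitrile at B3LYP-D3(BJ)/def2-SVP, in electronic energy, moves the barrier, counted from the reactant at its lowest located minimum, by 0.7 kcal/mol, which counts as about the same. Next, going from the gas phase to a conductor-like polarizable continuum model of toluene at B3LYP-D3(BJ)/def2-SVP, in electronic energy, moves the barrier, counted from the reactant at its lowest located minimum, by 0.2 kcal/mol, which counts as about the same, and going from the gas phase to the SMD (solvation model based on density) continuum model of toluene at B3LYP-D3(BJ)/def2-SVP, in electronic energy, moves the barrier, counted from the reactant at its lowest located minimum, by 0.7 kcal/mol, which counts as about the same.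

The path ends in a -40.3 kcal/mol reaction energy in electronic energy between the minima at the two ends of the path at ωB97M-V/def2-TZVP//B3LYP-D3(BJ)/def2-SVP in the gas phase. The calculation also has a -33.7 kcal/mol reaction energy in electronic energy between the minima at the two ends of the path at B3LYP-D3(BJ)/def2-SVP in the gas phase. The step shows a -35.8 kcal/mol reaction energy in electronic energy between the separate, relaxed molecules of the two sides at ωB97M-V/def2-TZVP//B3LYP-D3(BJ)/def2-SVP in the gas phase. The blind forecast of -36.0 kcal/mol for the reaction energy in electronic energy between the separate, relaxed molecules of the two sides at ωB97M-V/def2-TZVP//B3LYP-D3(BJ)/def2-SVP in the gas phase was 0.2 kcal/mol too low, which counts as a hit.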